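Which groups sit at the reacting atoms in `C[C:8]([CH3:1])=[CH:10][CH-:6][N+:9]#[C:2]c1ccccc1F>>C[C:8](=[CH2:1])/[CH:10]=[CH:6]\[N:9]=[CH:2]\c1ccccc1F`? C1 is the carbon of a methyl group on C8, and H1 is one of its three hydrogens. C8 carries a second methyl group. C2 is the carbon at the end of the triple bond from N9; it carries an ortho-fluorophenyl group and, as drawn, no hydrogen.

As drawn, from left to right, this step is a [1,6] shift of hydrogen from a methyl group, cis to the dipole on the far carbon of the vinyl group, to the nitrile carbon of a C-vinyl nitrile ylide, giving a 2-azatriene.

What is each molecule? The reactant, `C[C:8]([CH3:1])=[CH:10][CH-:6][N+:9]#[C:2]c1ccccc1F`, is an open chain with two formal charges, a minus on C6 and a plus on N9. The product, `C=C(C)/C=C\N=C\c1ccccc1F`, has no formal charges, and its chain holds three double bonds that alternate with single bonds. Each side is one molecule, and the two are isomers.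

How far apart are the two ends of the shift? Counted along the chain from C1 through C8, C10, C6 and N9 to C2, there are six atoms.

Which bonds are new and which are gone? H1-C1 breaks and H1-C2 forms, and C2 gains the hydrogen that it lacked.

What becomes of the chain between them? C1-C8 rises to a double bond, C10-C6 rises to a double bond, and C8-C10 drops to a single bond. The triple bond at C2 is a double bond on the product side. C1 is now a methylene end, and C2 is an imine carbon.

Each reaction energy is the difference between the reactant and the product, each at its lowest located minimum: what the product side has, less what the reactant side has; the geometries, the harmonic frequencies and the energies all come from one level, B3LYP-D3(BJ)/def2-SVP in the gas phase; in this class one molecule becomes another; for the free energies every species is an ideal gas at 1 atm and 298.15 K; the entropy term is minus the temperature times the change of entropy, product side less reactant side, a plus sign for entropy lost.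

The electronic reaction energy of this step, -25.2 kcal/mol, becomes -22.6 kcal/mol in free energy: the correction amounts to +2.6 kcal/mol.

By itself the entropy term is +1.8 kcal/mol: no molecule is gained or lost, so almost none of the free motion becomes vibration, or vibration free motion; zero-point energy and thermal enthalpy make up the other +0.8 kcal/mol of the correction.

Class aside, over 17,607 computed steps in which one molecule becomes another, none larger than 26 non-hydrogen atoms, the correction has a median of +0.1 kcal/mol, and four in five lie between -1.6 kcal/mol and +3.1 kcal/mol; where no class is known, the rule by the count of molecules adds nothing to the electronic reaction energy; keep a margin of 3.0 kcal/mol.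

Narrowed to this class (166 counted steps) the median correction is +2.2 kcal/mol and four in five fall between +1.3 kcal/mol and +3.2 kcal/mol; this step's own correction lies inside that range.

The class's rule gives a further step's reaction energy in free energy as its electronic reaction energy plus 2.2 kcal/mol, and its margin is 1.0 kcal/mol (that range's widest reach from the median: at least four in five of the counted corrections are inside that margin); the margins told here describe the correction's spread, not the reaction energy's accuracy.

On this step the rule by the count of molecules adds nothing: -25.2 kcal/mol against -22.6 kcal/mol computed, 2.6 kcal/mol apart, inside the count's margin of 3.0 kcal/mol.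

By the class's median, -25.2 kcal/mol plus 2.2 kcal/mol, the estimate for this step is -23.0 kcal/mol: a gap of 0.4 kcal/mol to the computed -22.6 kcal/mol, inside the class's margin of 1.0 kcal/mol; the nearer estimate is the class's.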